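Question: in `C[N+:4](=[CH2:8])[C-:1](C#N)[C:2](C1CC1)=[O:6]>>C[N:4]1[CH2:8][O:6][C:2](C2CC2)=[C:1]1C#N`, which bonds change between the labelled atoms, and what does the calculation say of the barrier of this step?

The step drawn here, read from left to right, is a ring closure of an acyl azomethine ylide to a 4-oxazoline.

C1 bears the cyano group and carries the formal negative charge; it is bonded to N4 and to C2. N4 bears a methyl group and carries the formal positive charge, and its double bond runs to C8, a methylene carbon. C2 is the carbonyl carbon: it bears the cyclopropyl group and is double-bonded to O6. The atoms C8, N4, C1, C2 and O6 form an open chain in the reactant, with C8 and O6 at its two ends. The new bond C8-O6 joins these ends and closes a five-membered ring. C1-C2 rises to a double bond, N4-C8 drops to a single bond, and C2-O6 drops to a single bond. In the product, C8 is a methylene carbon between N4 and O6, and the structure as drawn carries no formal charge.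

A solvent model enters by single points alone, on the geometries optimised in the gas phase; as its zero a barrier has the reactant at its lowest located minimum; every barrier here is an electronic energy at B3LYP-D3(BJ)/def2-SVP.

For this step a barrier of 10.0 kcal/mol in the gas phase stands beside one of 10.2 kcal/mol in a conductor-like polarizable continuum model of toluene; that makes a shift of +0.2 kcal/mol.

Among the steps counted for the class, 43 in all, the median shift of the barrier is +0.6 kcal/mol; eight of ten lie between +0.2 kcal/mol and +1.0 kcal/mol; this step is one of the counted; it lies at the lower edge of that span.

Turning to a further step of this class, the barrier in the conductor-like model of toluene is estimated as the one in the gas phase plus 0.6 kcal/mol; the margin that goes with the estimate is 0.4 kcal/mol, the farthest that the span runs from its median; no error of a continuum model is in that margin, only the spread of the shift; at 0.4 kcal/mol the margin is over half of the median's 0.6 kcal/mol: the rule says which way the barrier shifts rather than how far.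

This step's barrier by the rule is 10.0 kcal/mol plus 0.6 kcal/mol, which is 10.6 kcal/mol; in the conductor-like model of toluene the calculation finds 10.2 kcal/mol; the two lie 0.4 kcal/mol apart, inside the margin; the barrier in the gas phase, left as it is, lies 0.2 kcal/mol from the value computed in the conductor-like model of toluene: nearer than the rule's estimate.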